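`F[C:3][F:8].CC(=O)N(C)[C:6]#[C:4]c1ccccc1`

Two new bonds have to be made, C3-C6 and C3-C4, in the reaction `F[C:3][F:8].CC(=O)N(C)[C:6]#[C:4]c1ccccc1>>CC(=O)N(C)[C:6]1=[C:4](c2ccccc2)[C@@:3]1(F)[F:8]`. As drawn, from left to right, this step is an addition of a singlet carbene to an alkyne (a cyclopropene forms).

Is anything broken on the way across? No bond breaks as drawn. C6-C4 is a triple bond on the left side and a double bond on the right side.

What is the carbene? It is `F[C:3][F:8]`, a single carbon, C3, that bears two fluorine atoms, one of them labelled F8. C3 carries no other group on the left side.

What is its partner? It is `CC(=O)N(C)[C:6]#[C:4]c1ccccc1`, an alkyne with C6 and C4 as the two carbons of its triple bond.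

What stands on the right side? The one product is `CC(=O)N(C)C1=C(c2ccccc2)C1(F)F`, which contains a cyclopropene ring of three carbons. A phenyl ring stands beside it as a substituent.

What does the new ring look like at its carbene corner? C3 has four single bonds in the product: to C6, to C4, to F8 and to the second fluorine atom.

What sits at the other two reacting atoms? C6 is bonded to a nitrogen atom, and that nitrogen also bears a methyl group and an acetyl group, which makes it an amide nitrogen. C4 is bonded directly to the phenyl ring. The two ends of C6-C4 are therefore different: one carries nitrogen, the other a ring carbon.

The energies are electronic, in the gas phase; both levels are run on one set of geometries, from B3LYP-D3(BJ)/def2-SVP; by reaction energy is meant the difference between the separate, relaxed molecules of the two sides. The reaction energy of this step is -59.6 kcal/mol at B3LYP/def2-SVP, -64.7 kcal/mol at B3LYP-D3(BJ)/def2-SVP; that is a shift of -5.1 kcal/mol. In this class, with 239 steps counted, the shift has a median of -4.7 kcal/mol, eight of ten from -7.8 kcal/mol to -3.3 kcal/mol; this step is among those counted and lies inside that span. Given a further step of the class, the reaction energy at B3LYP-D3(BJ)/def2-SVP is estimated as the one at B3LYP/def2-SVP less 4.7 kcal/mol, give or take 3.1 kcal/mol (how far that span reaches from its median); the margin is on the shift between the two levels alone, not on how accurate either level is. For this step the rule yields -59.6 kcal/mol less 4.7 kcal/mol, that is -64.3 kcal/mol, against -64.7 kcal/mol at B3LYP-D3(BJ)/def2-SVP; the difference, 0.4 kcal/mol, is inside the margin. With the geometries unchanged, a better level, ωB97M-V/def2-TZVP, gives this step a reaction energy of -58.2 kcal/mol.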